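How much does the barrier of this step change if I keep the geometries and switch the level of theory?

Good question. Let us begin with the drawing: `COc1ccc([C:7](=[CH2:3])[CH2:1][O:8][S@@:6](C)=O)cc1>>COc1ccc([C:7]([CH2:3][S@:6](C)(=O)=[O:8])=[CH2:1])cc1`. C7 carries the para-methoxyphenyl ring and has two further neighbours: the methylene C3, joined to it by a double bond, and the methylene C1, joined by a single bond. C1 holds O8, and O8 leads on to S6. That sulfur also carries a methyl group and a doubly bonded oxygen. On the right-hand side, S6 sits on C3, O8 is bonded to S6 alone, and C1 is the methylene end of the double bond to C7. Reading the two sides against each other, C3-S6 forms and C1-O8 breaks. C3-C7 drops to a single bond, while C7-C1 and O8-S6 each rise to a double bond.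

As drawn, from left to right, this step is a [2,3] rearrangement of an allyl sulfinate to an allyl sulfone.

At the saddle point, the reacting atoms form a ring of five atoms. That saddle point and the minima on both sides were optimised at B3LYP-D3(BJ)/def2-SVP, and every other level here is a single point on those geometries. Two questions are open. What does going to each other level do to the barrier? And how high is the barrier at each one?

What follows is electronic energy at B3LYP-D3(BJ)/def2-SVP in the gas phase wherever nothing else is named, with each barrier counted from the reactant at its lowest located minimum.

Begin on the same basis set: going from B3LYP-D3(BJ)/def2-SVP to B3LYP/def2-SVP//B3LYP-D3(BJ)/def2-SVP, in electronic energy in the gas phase, raises the barrier, counted from the reactant at its lowest located minimum, by 1.6 kcal/mol. Now take the level with the other basis set: going from B3LYP-D3(BJ)/def2-SVP to B3LYP-D3(BJ)/def2-TZVP//B3LYP-D3(BJ)/def2-SVP, in electronic energy in the gas phase, lowers the barrier, counted from the reactant at its lowest located minimum, by 7.6 kcal/mol. Two levels with a different functional remain, each on its own basis set. For one of them, going from B3LYP-D3(BJ)/def2-SVP to M06-2X/6-311+G(d,p)//B3LYP-D3(BJ)/def2-SVP, in electronic energy in the gas phase, raises the barrier, counted from the reactant at its lowest located minimum, by 5.1 kcal/mol. For the other, going from B3LYP-D3(BJ)/def2-SVP to M06-2X/def2-TZVP//B3LYP-D3(BJ)/def2-SVP, in electronic energy in the gas phase, raises the barrier, counted from the reactant at its lowest located minimum, by 1.6 kcal/mol.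

With the shifts in hand, we can turn to the barriers themselves, taking the levels in the same order. With the saddle point and the minima on both sides kept as optimised at B3LYP-D3(BJ)/def2-SVP, the barrier in electronic energy above the reactant at its lowest located minimum in the gas phase comes to 35.6 kcal/mol at B3LYP-D3(BJ)/def2-SVP, 37.2 kcal/mol at B3LYP/def2-SVP, 28.0 kcal/mol at B3LYP-D3(BJ)/def2-TZVP, 40.7 kcal/mol at M06-2X/6-311+G(d,p) and 37.2 kcal/mol at M06-2X/def2-TZVP.

One more quantity belongs to this step: the energy between its two sides, again level by level. The calculation has a reaction energy of 4.0 kcal/mol in electronic energy between the separate, relaxed molecules of the two sides at B3LYP-D3(BJ)/def2-SVP in the gas phase. Next stands a reaction energy of 6.3 kcal/mol in electronic energy between the separate, relaxed molecules of the two sides at B3LYP/def2-SVP//B3LYP-D3(BJ)/def2-SVP in the gas phase. After that comes a reaction energy of -11.9 kcal/mol in electronic energy between the separate, relaxed molecules of the two sides at B3LYP-D3(BJ)/def2-TZVP//B3LYP-D3(BJ)/def2-SVP in the gas phase. The fourth entry is a reaction energy of 0.7 kcal/mol in electronic energy between the separate, relaxed molecules of the two sides at M06-2X/6-311+G(d,p)//B3LYP-D3(BJ)/def2-SVP in the gas phase. The fifth entry is a reaction energy of -9.6 kcal/mol in electronic energy between the separate, relaxed molecules of the two sides at M06-2X/def2-TZVP//B3LYP-D3(BJ)/def2-SVP in the gas phase.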